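What sits next to the metal in this iridium hydride and its partner, a methylpiperidinyl indanone?

`CN1CCC([C@H]2Cc3ccccc3[C:5]2=[O:1])CC1.[IrH+:4]<-1<-2<-3<-4<-5(<-[c-]6([c]1([c]2(C)[c]3([c]64C)C)C)C)[N:3](CC[NH2:7]5)S(=O)(C)=O>>CN1CCC([C@H]2Cc3ccccc3[C@H:5]2[OH:1])CC1.[Ir+:4]1<-2<-3<-4<-5([N:3](S(C)(=O)=O)CC[NH:7]1)<-[c]1(C)[c]5(C)[c]4(C)[c-]3(C)[c]12C`

At the start Ir4 holds pentamethylcyclopentadienyl and a mesylated ethylenediamine. Ir4 also holds H4 and N7, and N7 holds H7, while C5 and O1 make up the ketone of the indanone, with the piperidine ring on a carbon bonded to C5. An arrow shows a ligand atom that lends electrons to the metal, and arrows from neighbouring carbons stand for one side-on hold. The whole is neutral, as the charges drawn on the metal and on its ring cancel. The energies and structures were produced by a neural network potential, OrbMol v2. At the start and at the end the two molecules make up a single complex. What happens here is the reduction of a carbonyl group by an iridium hydride and the amine bound beside it. As drawn, C5-H4 and O1-H7 form, and Ir4-H4 and N7-H7 break. The aromatic ring on C5 faces the ring ligand of Ir4, and the opposite arrangement was not computed.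

The forecaster saw the drawing, the kind of step, the method and a note on the starting form, and no number. The forecaster took the ligand set as the sign of a concerted outer-sphere transfer, with H4 leaving the metal as a hydride toward C5 while H7 moved to O1, through a ring of Ir4, H4, C5, O1, H7 and N7. It judged that the hydride led and the proton followed late, as the hydrogen bond from N7-H7 polarised the carbonyl before C5 came under attack. It reasoned that the electron-rich ring ligand made the hydride a good donor, yet iridium held hydrogen firmly, and that the mesyl group on N3 left the metal less donating and the N7 proton more acidic, a partial offset. The forecaster reasoned that a stabilising contact between the aromatic ring on C5 and the ring ligand stood against a conjugated, hindered carbonyl that gave up some conjugation on pyramidalising. It judged the start a bound, hydrogen-bonded minimum, which kept any capture cost out of the barrier. For the end it pictured an amido complex, the new bonds to hydrogen roughly paying for the lost ones and the amido lone pair adding some stabilisation, which made the step mildly uphill and the saddle point central to slightly late.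

OrbMol v2 approximates ωB97M-V/def2-TZVPD, and a small network trained at this level on like steps corrected the electronic energies. Zero-point energy is not part of the electronic energies, while a hydrogen moves in this step. Gas-phase electronic energy is meant, counted from the first minimum. The step takes a climb of 25.6 kcal/mol to the saddle point. One arrangement and conformer of the partners was followed, and a lower one is not ruled out. For the barrier the guess came to 12.0 kcal/mol, 13.6 kcal/mol too low. The end lies 11.8 kcal/mol above the start, which leaves 13.8 kcal/mol for the reverse step. On the end minus the start the forecaster said 3.0 kcal/mol, which is 8.8 kcal/mol too low.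

Turn now to the geometry. The hydride still bridges metal and carbon at the transition state, nearer to carbon, while the proton is on the move. Ir4-H4 is 1.60 Å in the reactant form and 1.91 Å in the transition structure. The guess for Ir4-H4 in the transition state, 1.74 Å, lay 0.17 Å too short. C5-H4 goes from 1.24 Å in the transition structure to 1.10 Å in the product form. The guess for C5-H4 at the saddle, 1.52 Å, was 0.28 Å too long. N7-H7 moves from 1.02 Å in the reactant form to 1.18 Å at the transition state. In the product form O1-H7 measures 0.97 Å. The saddle-point length of O1-H7 is left out, as the method fixes it less well. The angle N7-H7-O1 is 163° in the transition structure. In the reactant form O1-C5 is 1.22 Å, at the saddle point 1.32 Å, in the product form 1.41 Å. Ir4-N7 comes to 2.10 Å in the transition state, against 2.16 Å in the reactant form and 1.95 Å in the product form. Ir4-N3 is 2.11 Å in the reactant form, 2.09 Å at the transition state and 2.03 Å in the product form. The earlier and later steps of the cycle were not computed.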